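Start with what the forecaster could see, and what it could not. It had no number of the calculation: no energy, no distance, no bond order. What it had is what you have now, the drawing of the step with its labels: `C=C[N:4]=[N+:6]=[N-:9].COC(=O)O[CH:1]=[C:8](C)C>>C=C[N:4]1[N:6]=[N:9][C@H:1](OC(=O)OC)[C:8]1(C)C`

The step drawn here, read from left to right, is a 1,3-dipolar cycloaddition of an azide to an alkene. Partner A is `C=C[N:4]=[N+:6]=[N-:9]`, which bears N4, N6 and N9, and partner B is `COC(=O)O[CH:1]=[C:8](C)C`, which bears C1 and C8.

What can you read off the drawing? N4 carries the vinyl group. C1 carries the carbonate oxygen and one hydrogen, and C8 carries two methyl groups. Two new bonds form, N4-C8 and N9-C1, and they close a ring of five atoms: N4, N6, N9, C1 and C8.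

How would you reason from there? The forecaster reasoned that the azide had to bend and the alkene had to lose its double bond before much new bonding came back. The forecaster argued that an alkene with an oxygen on one carbon would bring that carbon to the substituted nitrogen. It reasoned that the pairing drawn here gave up that electronic match. The forecaster expected N4, with its vinyl group, to pay a price in bonding to C8 with its two methyl groups. The forecaster concluded that this pairing would push the barrier up.

What about the two new bonds? The forecaster judged the contact of N9 with C1 to be the electronically favoured one, and it expected N4-C8 to stay stretched beyond it. The forecaster pictured both bonds still far from their final lengths. The forecaster expected the release of energy to keep the saddle point from being late, and it judged the transition state central.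

Now to the calculation. Here the level is ωB97M-V/def2-TZVP//B3LYP-D3(BJ)/def2-SVP in the gas phase, energies are told in electronic energy and a barrier is measured from the separated molecules, save where something else is named. The path has a single stage. Overall the step comes with a reaction energy of -31.2 kcal/mol at ωB97M-V/def2-TZVP//B3LYP-D3(BJ)/def2-SVP in the gas phase, in electronic energy, between the separate, relaxed molecules of the two sides.

How high is the climb? The calculation finds a 22.4 kcal/mol barrier at ωB97M-V/def2-TZVP//B3LYP-D3(BJ)/def2-SVP in the gas phase, in electronic energy, above the separated molecules. The blind forecast of 24.0 kcal/mol for the barrier in electronic energy above the separated molecules at ωB97M-V/def2-TZVP//B3LYP-D3(BJ)/def2-SVP in the gas phase turned out 1.6 kcal/mol too high, which counts as a hit.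

Turn to the transition state itself, which has a single imaginary frequency of 377i cm-1. How close is N9 to C1 there? The optimised structure has an N9-C1 distance of 2.10 Å at the transition state. The forecast of 2.05 Å for N9-C1 turned out 0.05 Å too short, which counts as a hit.

And N4 to C8? In the computed geometry you meet an N4-C8 distance of 2.20 Å. The forecast of 2.35 Å for N4-C8 turned out 0.15 Å too long, which counts as a hit.

For comparison, you have an N9-C1 distance of 1.47 Å at the product end of the path and an N4-C8 distance of 1.48 Å. What does the imaginary mode do with the two contacts? N9-C1 makes up 64% of the stretching of the two forming bonds in the imaginary mode, and N4-C8 makes up 36% of the stretching of the two forming bonds in the imaginary mode.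

Next come orbitals, charges and bond orders. Charges are IAO charges and bond orders are Wiberg bond orders in the IAO basis, at B3LYP-D3(BJ)/def2-SVP. How do the orbitals of the partners line up? The gap from the HOMO of partner B to the LUMO of partner A at B3LYP-D3(BJ)/def2-SVP, 5.2 eV, is smaller than the gap from the HOMO of partner A to the LUMO of partner B at B3LYP-D3(BJ)/def2-SVP, 6.9 eV. And the charge? Partner B has given up 0.13 e of charge at the transition state, and partner A has taken up 0.13 e of charge at the transition state.

How far have the two new bonds come? The computed structure carries a bond order of 0.37 for N9-C1 at the transition state and a bond order of 0.28 for N4-C8. Inside the partners you find a bond order of 1.38 for N4-N6, a bond order of 2.07 for N6-N9 and a bond order of 1.45 for C8-C1. N9-C1 has covered 38% of the way to its product bond order, and N4-C8 has covered 30% of the way to its product bond order. On average the two forming bonds stand at 34% of their change in bond order. The blind forecast that the transition state would be central does not hold: this is an early transition state.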